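`O=[C:5]1[CH2:3][CH2:4][C@@H:9]1c1ncco1`

A carbonyl group sits on C5, its oxygen double-bonded to that carbon, and an oxazole ring sits on C9, joined through the ring carbon that lies between the oxygen and the nitrogen of the heterocycle. The reaction as drawn is `O=[C:5]1[CH2:3][CH2:4][C@@H:9]1c1ncco1>>O=[C:5]=[CH2:3].c1coc([CH:9]=[CH2:4])n1`. The step drawn here, read from left to right, is a [2+2] cycloreversion of a cyclobutanone to a ketene and an alkene.

What stands on the left? The single reactant `O=[C:5]1[CH2:3][CH2:4][C@@H:9]1c1ncco1` holds a four-membered ring of carbon atoms. Its ring runs from C5 to C3, on to C4, on to C9 and back to C5. C3 and C4 are methylene groups. C9 carries one hydrogen beside the oxazole ring and is the stereocentre of the drawing.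

What stands on the right? Two separate molecules. The ketene `[CH2:3]=[C:5]=O` holds C3 and C5, with a methylene end at C3. The alkene `[CH2:4]=[CH:9]c1ncco1` holds C4 and C9, with a methylene end at C4. The stereocentre at C9 is gone from this side.

Which bonds change? C3-C4 breaks, and C9-C5 breaks. C3-C5 rises to a double bond, and C4-C9 rises to a double bond.

Both levels are run on one set of geometries, from B3LYP-D3(BJ)/def2-SVP; each reaction energy is taken between the separate, relaxed molecules of the two sides; the comparison is of electronic energies in the gas phase. From M06-2X/def2-TZVP to ωB97M-V/def2-TZVP this step's reaction energy goes from 21.6 kcal/mol to 24.3 kcal/mol; that is a shift of +2.7 kcal/mol. For this class (53 counted steps), the median shift is +2.3 kcal/mol, with eight of ten between +2.0 kcal/mol and +2.7 kcal/mol; this step is among those counted and lies at the upper end of that span. Given a further step of the class, its reaction energy at M06-2X/def2-TZVP plus 2.3 kcal/mol stands for the one at ωB97M-V/def2-TZVP, allowing 0.4 kcal/mol (how far that span reaches from its median); what the margin covers is the shift's spread among the counted steps, not the error of either level. This step by the rule: 21.6 kcal/mol plus 2.3 kcal/mol comes to 23.9 kcal/mol, where ωB97M-V/def2-TZVP gives 24.3 kcal/mol, 0.4 kcal/mol away, inside the margin.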